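The reaction as drawn is `C[C:9](=O)[OH:4].C[CH:1]=[CH2:7]>>C[C:9](=O)[CH2:7][C@H:1](C)[OH:4]`. This step is classed by the bonds that change in it: a carbon-carbon bond forms, a carbon-oxygen bond forms, a carbon-oxygen bond breaks and a carbon-carbon double bond becomes a single bond; the other members are steps that start from two molecules, taken from a public data set and computed anew, that share this pattern. Of a structure only the changing bonds, and which of them have an atom in common, decide on membership; 10 non-hydrogen atoms is the largest member's size.

C9-C7 and O4-C1 have to be made and C9-O4 has to be broken, while C1-C7 drops to a single bond. One molecule is acetic acid, whose carboxyl carbon C9 bears a methyl group, a doubly bonded oxygen and the hydroxyl oxygen O4. The other is propene: C1 is its inner alkene carbon, bearing a methyl group and one hydrogen, and C7 is its terminal methylene carbon, bearing two hydrogens. The acid is divided at C9-O4. Its acyl part, with C9, goes to the methylene end C7, and its hydroxyl part, with O4, goes to the inner carbon C1. At the saddle point the reacting atoms form a ring of four atoms: C9, C7, C1 and O4. The product, `C[C:9](=O)[CH2:7][C@H:1](C)[OH:4]`, is a ketone with a secondary alcohol. C9 is now a ketone carbon bearing its methyl group, its carbonyl oxygen and C7; C7 is a methylene carbon between C9 and C1; and C1 is a stereocentre as drawn, bearing a methyl group, a hydrogen, C7 and the hydroxyl oxygen O4.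

The geometries come from B3LYP-D3(BJ)/def2-SVP; the barriers, electronic energies in the gas phase, count from the separated molecules. -2.3 kcal/mol: by so much this step's barrier moves from M06-2X/def2-TZVP, 62.2 kcal/mol, to ωB97M-V/def2-TZVP, 59.9 kcal/mol. That move has a median of -2.8 kcal/mol in its class (179 steps computed alike) and runs from -4.1 kcal/mol to -1.7 kcal/mol in eight of ten: this step lies inside that span. What to allow for on a next step of this class computed alike: 1.3 kcal/mol around the barrier at M06-2X/def2-TZVP with the class's median added, as in eight of ten or more of these steps. This step's own barriers, 62.2 kcal/mol at M06-2X/def2-TZVP and 59.9 kcal/mol at ωB97M-V/def2-TZVP, differ by 2.3 kcal/mol; the sum with the median, 59.4 kcal/mol, is 0.5 kcal/mol off, within the allowance. This step belongs to the 179 steps counted.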